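How high is the barrier of this step at each of four levels of theory on one set of geometries, and how far does each number stand from that of the level at which the geometry was found?

In the reaction `CC(C)(C)[C:1]1([Se@:9](C)=[O:2])CC[CH2:3]1>>C[Se:9][OH:2].CC(C)(C)[C:1]1=[CH:3]CC1`, the left side has a four-membered ring in which C1 carries a tert-butyl group and the selenium atom Se9; Se9 in turn carries a methyl group and the oxygen O2. One ring neighbour of C1 is C3, a methylene carbon that holds H3. Going across to the right side, H3-O2 forms, H3-C3 breaks, C1-Se9 breaks, Se9-O2 drops to a single bond, and C3-C1 rises to a double bond in the same step. The right side holds a four-membered ring with the tert-butyl group on its double bond, beside a second molecule in which Se9 keeps its methyl group and binds O2, and O2 binds H3.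

The step drawn here, read from left to right, is a selenoxide syn elimination.

The saddle point and the minima on both sides were optimised at B3LYP-D3(BJ)/def2-SVP, and every other level here is a single point on those geometries. How high is the barrier at the level of the geometry, and what does the reaction energy come to there? Unless something else is named, an energy here is an electronic energy at B3LYP-D3(BJ)/def2-SVP in the gas phase and a barrier is counted from the reactant at its lowest located minimum. The calculation gives a 17.0 kcal/mol barrier in electronic energy above the reactant at its lowest located minimum at B3LYP-D3(BJ)/def2-SVP in the gas phase. For the two sides it has a reaction energy that comes to 3.0 kcal/mol in electronic energy between the separate, relaxed molecules of the two sides at B3LYP-D3(BJ)/def2-SVP in the gas phase.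

What do the numbers become when the basis set stays and only the functional is exchanged? That single point yields an 18.5 kcal/mol barrier in electronic energy above the reactant at its lowest located minimum at PBE0-D3(BJ)/def2-SVP//B3LYP-D3(BJ)/def2-SVP in the gas phase. The step there has a reaction energy that comes to 5.6 kcal/mol in electronic energy between the separate, relaxed molecules of the two sides at PBE0-D3(BJ)/def2-SVP//B3LYP-D3(BJ)/def2-SVP in the gas phase. Going from B3LYP-D3(BJ)/def2-SVP to PBE0-D3(BJ)/def2-SVP//B3LYP-D3(BJ)/def2-SVP, in electronic energy in the gas phase, raises the barrier, counted from the reactant at its lowest located minimum, by 1.5 kcal/mol.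

And with another functional and another basis set at once? The next single point comes to a 22.5 kcal/mol barrier in electronic energy above the reactant at its lowest located minimum at M06-2X/6-31G(d)//B3LYP-D3(BJ)/def2-SVP in the gas phase. Beside it stands a reaction energy that comes to 1.0 kcal/mol in electronic energy between the separate, relaxed molecules of the two sides at M06-2X/6-31G(d)//B3LYP-D3(BJ)/def2-SVP in the gas phase. Going from B3LYP-D3(BJ)/def2-SVP to M06-2X/6-31G(d)//B3LYP-D3(BJ)/def2-SVP, in electronic energy in the gas phase, raises the barrier, counted from the reactant at its lowest located minimum, by 5.5 kcal/mol.

Which values belong to the remaining level, again with its own functional and basis set? This single point brings a 24.4 kcal/mol barrier in electronic energy above the reactant at its lowest located minimum at ωB97X-D/def2-TZVP//B3LYP-D3(BJ)/def2-SVP in the gas phase. For the two sides there is a reaction energy that comes to 2.0 kcal/mol in electronic energy between the separate, relaxed molecules of the two sides at ωB97X-D/def2-TZVP//B3LYP-D3(BJ)/def2-SVP in the gas phase. Going from B3LYP-D3(BJ)/def2-SVP to ωB97X-D/def2-TZVP//B3LYP-D3(BJ)/def2-SVP, in electronic energy in the gas phase, raises the barrier, counted from the reactant at its lowest located minimum, by 7.4 kcal/mol.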